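The question is how high the barrier of `CO[C@@H:2]1[CH:5]=[C:6](C(F)(F)F)[O:9]1>>CO/[CH:2]=[CH:5]/[C:6](C(F)(F)F)=[O:9]` is, and which different numbers the one saddle point behind that word can carry.

Nothing forms between atoms that start apart, and O9-C2 breaks. As drawn, O9-C6 rises to a double bond, C5-C2 rises to a double bond, and C6-C5 drops to a single bond. The reactant has a four-membered ring, and the product has none. C2 bears the methoxy group, and C6 bears the trifluoromethyl group. The step drawn here, read from left to right, is a four-electron ring opening of a 2H-oxete.

Three questions are open. How high does the saddle point stand above the reactant? How far does that number shift from one kind of energy to the next? From where is the count taken?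

The answer begins with the bare electronic energy. Barriers are counted from the reactant at its lowest located minimum; unless something else is named they are given in electronic energy, in the gas phase, at ωB97M-V/def2-TZVP//B3LYP-D3(BJ)/def2-SVP. The calculation assigns the step an 11.3 kcal/mol barrier in electronic energy above the reactant at its lowest located minimum at ωB97M-V/def2-TZVP//B3LYP-D3(BJ)/def2-SVP in the gas phase.

Zero-point energy is the first correction, and with it the step has a 10.2 kcal/mol barrier in electronic energy with zero-point energy above the reactant at its lowest located minimum at ωB97M-V/def2-TZVP//B3LYP-D3(BJ)/def2-SVP in the gas phase. Enthalpy is the next kind, and here the step shows a 10.2 kcal/mol barrier in enthalpy above the reactant at its lowest located minimum at ωB97M-V/def2-TZVP//B3LYP-D3(BJ)/def2-SVP in the gas phase. Free energy comes after that, and its harmonic form gives a 10.2 kcal/mol barrier in free energy (harmonic, 1 atm) above the reactant at its lowest located minimum at ωB97M-V/def2-TZVP//B3LYP-D3(BJ)/def2-SVP in the gas phase. Going from electronic energy to free energy (harmonic, 1 atm) at B3LYP-D3(BJ)/def2-SVP in the gas phase lowers the barrier, counted from the reactant at its lowest located minimum, by 1.1 kcal/mol.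

Soft vibrations call for a treatment of their own. In the treatment of low modes after Grimme, each vibration's entropy lies between that of a harmonic oscillator and that of a free rotor, the softer the vibration the closer to the rotor, while zero-point energy and enthalpy stay harmonic. Under that treatment the step has a 10.1 kcal/mol barrier in free energy (low modes after Grimme, 1 atm) above the reactant at its lowest located minimum at ωB97M-V/def2-TZVP//B3LYP-D3(BJ)/def2-SVP in the gas phase. Going from electronic energy to free energy (low modes after Grimme, 1 atm) at B3LYP-D3(BJ)/def2-SVP in the gas phase lowers the barrier, counted from the reactant at its lowest located minimum, by 1.2 kcal/mol.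

The standard state is the last thing to vary. In the harmonic form, the other standard state gives a 10.2 kcal/mol barrier in free energy (harmonic, 1 M) above the reactant at its lowest located minimum at ωB97M-V/def2-TZVP//B3LYP-D3(BJ)/def2-SVP in the gas phase. With the low modes after Grimme, it gives a 10.1 kcal/mol barrier in free energy (low modes after Grimme, 1 M) above the reactant at its lowest located minimum at ωB97M-V/def2-TZVP//B3LYP-D3(BJ)/def2-SVP in the gas phase.

That leaves the starting point of the count. The reactant is a single molecule, so there is no complex of two partners to count from. The end of the path itself offers a minimum, which is a starting point of its own. Counted from there, the step has an 11.3 kcal/mol barrier in electronic energy above the minimum at the reactant end of the path at ωB97M-V/def2-TZVP//B3LYP-D3(BJ)/def2-SVP in the gas phase.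

Where does the step lead? The path ends with a -32.4 kcal/mol reaction energy in electronic energy between the minima at the two ends of the path at B3LYP-D3(BJ)/def2-SVP in the gas phase. The step shows a -27.4 kcal/mol reaction energy in electronic energy between the minima at the two ends of the path at ωB97M-V/def2-TZVP//B3LYP-D3(BJ)/def2-SVP in the gas phase.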